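Where on its path does the saddle point of the step `FC(F)(F)c1ccc(S[C:8]([O:4][CH2:2][CH:3]=[CH2:5])=[S:6])cc1>>FC(F)(F)c1ccc(S[C:8](=[O:4])[S:6][CH2:5][CH:3]=[CH2:2])cc1` lie, and where does that place the step among the steps of its class?

S6-C5 has to form and O4-C2 has to break. The reactant `[CH2:5]=[CH:3][CH2:2][O:4][C:8](=[S:6])Sc1ccc(C(F)(F)F)cc1` is built round C8, which holds three heteroatoms: O4 by a single bond, S6 by a double bond, and an aryl sulfur atom by a single bond. O4 carries the allyl chain: C2 is the methylene carbon bonded to O4, C3 is the next carbon and bears one hydrogen, and C5 is the terminal methylene carbon, joined to C3 by the double bond of the chain. In the product `[CH2:2]=[CH:3][CH2:5][S:6][C:8](=[O:4])Sc1ccc(C(F)(F)F)cc1` the same three carbons hang on S6 through C5, the double bond of the chain lies between C2 and C3, and O4 is the carbonyl oxygen on C8. The step drawn here, read from left to right, is a concerted [3,3] rearrangement of an O-allylic thiono compound to the S-allylic thiolo compound.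

Along the path, S6-C5 forms between the sulfur atom and the terminal carbon of the allyl chain, and O4-C2 breaks between the oxygen atom and the methylene carbon of the chain. C8-O4 rises to a double bond and S6-C8 drops to a single bond. In the chain, C2-C3 rises to a double bond and C3-C5 drops to a single bond. The chain is thus attached at its opposite end in the product, and no hydrogen atom moves.

As for what the reacting atoms bear, C2 and C5 each carry two hydrogen atoms and C3 carries one, and the chain has no other substituent. C8 is the reacting atom with a group of its own, the aryl sulfur atom, which stays on C8 on both sides of the step. That sulfur bears a benzene ring, and the ring has a trifluoromethyl group on the carbon para to the sulfur. In the calculation, the reacting atoms O4, C2, C3, C5, S6 and C8 form a ring of six atoms at the saddle point, in the boat form.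

At B3LYP-D3(BJ)/def2-SVP in the gas phase: electronic energies, counted from the minimum at the reactant end of the path; a bond's progress is the share made of its change in Wiberg bond order between the path's two ends. This step's barrier is 24.7 kcal/mol and its reaction energy -13.7 kcal/mol. At the saddle point S6-C5 measures 2.60 Å (bond order 0.29) and O4-C2 measures 1.90 Å (bond order 0.42). 41%: so far, on the mean, the two forming and breaking bonds have come at the saddle point; over 205 steps of the class, computed alike, the median is 42%, and the middle eight tenths run from 40% to 44%: this step lies at the lower edge of that span, within a point of its end. Up to a reaction energy of -11.7 kcal/mol, their median, these steps make up the more downhill half, with saddle points at a median of 41%; the other half at 43%: 2 points apart, the more downhill half the less far along, but step by step the tie is weak (a correlation of +0.47 between reaction energy and progress; under +0.50): in this class the two halves do not part clearly; this step is of the more downhill half. Over 167 classes computed alike the classes' saddle points lie at a median of 26% in the most downhill third of the classes, by their median reaction energies (-107.9 kcal/mol to -35.0 kcal/mol), of 39% in the middle third and of 51% in the third at the uphill end (-7.8 kcal/mol to +38.4 kcal/mol); this step's class, at -11.7 kcal/mol, stands in the middle third; for related steps textbooks know this direction, the more downhill the earlier the saddle point, as the Hammond postulate. Over the steps of this step's class the bond in S6-C5's place is the further along at the saddle point in 0 of every 100, the one in O4-C2's place in 77; in 23 the two are level or no call can be made; in this step O4-C2 is the further along. Within 2 points of the median of this step's class: there lie eight of ten or more of its steps, and so much a next step of the class has to allow for.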